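`c1cc(S[C:3]([O:5][CH2:8][CH:7]=[CH2:9])=[S:2])co1`

Six atoms make up the ring in which the bonds change, S2, C3, O5, C8, C7 and C9, and they are labelled in the step `c1cc(S[C:3]([O:5][CH2:8][CH:7]=[CH2:9])=[S:2])co1>>c1cc(S[C:3](=[O:5])[S:2][CH2:9][CH:7]=[CH2:8])co1`. The step drawn here, read from left to right, is a [3,3] rearrangement of an O-allylic thiono compound to the S-allylic thiolo compound, drawn as one step. In the left-hand structure, S2 is joined to C3 by a double bond. C3 also bears O5 and an outer sulfur atom, which carries the furan ring. O5 holds the allyl chain at C8, and the chain ends in a double bond between C7 and C9. Comparing the two sides of the drawing, S2-C9 forms and O5-C8 breaks. C3-O5 rises to a double bond and S2-C3 drops to a single bond. C8-C7 rises to a double bond and C7-C9 drops to a single bond. The furan ring and the outer sulfur atom stand outside the ring of six.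

What do the two changing sigma bonds look like at the saddle point, and which of them has come further? The optimised structure has a boat-shaped ring, with S2-C9 at 2.59 Å and O5-C8 at 1.90 Å at the transition state. The ends of the path offer two reference points, an O5-C8 distance of 1.45 Å at the reactant end of the path and an S2-C9 distance of 1.85 Å at the product end of the path. Charges are IAO charges and bond orders are Wiberg bond orders in the IAO basis, at B3LYP-D3(BJ)/def2-SVP. S2-C9 stands at 31% of its change in bond order at the transition state, and O5-C8 stands at 52% of its change in bond order. At the transition state, O5-C8 is further along than S2-C9. On average the two forming and breaking bonds stand at 41% of their change in bond order at the transition state, and the transition state is central. Around C3, the saddle point has C3-O5 with a bond order of 1.45 at the transition state and S2-C3 with a bond order of 1.40. Along the allyl chain, it has C8-C7 with a bond order of 1.35 and C7-C9 with a bond order of 1.56.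

Does charge gather on the oxygen as its bond to C8 stretches? The calculation places O5 with a charge of -0.30 e at the reactant end of the path beside O5 with a charge of -0.37 e at the transition state. For the sulfur atom in the ring, the corresponding values are S2 with a charge of -0.17 e at the reactant end of the path and S2 with a charge of -0.16 e at the transition state. Is there any intermediate on the way? The path runs in one stage.

How high is the climb, and where does the step end? The setting, unless another is named: electronic energy, ωB97M-V/def2-TZVP//B3LYP-D3(BJ)/def2-SVP, the gas phase, with a barrier measured from the reactant at its lowest located minimum. The calculation gives a barrier of 30.3 kcal/mol at ωB97M-V/def2-TZVP//B3LYP-D3(BJ)/def2-SVP in the gas phase, in electronic energy, above the reactant at its lowest located minimum. The end of the step lies at a reaction energy of -15.1 kcal/mol at ωB97M-V/def2-TZVP//B3LYP-D3(BJ)/def2-SVP in the gas phase, in electronic energy, between the reactant and the product, each at its lowest located minimum.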